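The bonds we have to account for are all in this drawing: `[c:5]1c(c(N)nc(NCc2ccc(cc2)C(F)(F)F)c1)N(C(OCC)=O)C[CH:7]=[CH2:3]>>n1c(N)c2[c:5]([CH2:3][CH:7]CN2C(=O)OCC)cc1NCc1ccc(cc1)C(F)(F)F`. Reading across, one bond has to be made, C3-C5, and none is drawn as broken. C3-C7 drops to a single bond. What happens here is a closure of a six-membered ring by an aryl radical at an allyl group.

Let us look at the atoms around these bonds. C5 is a carbon of the pyridine ring, drawn with an unpaired electron and bearing no hydrogen. Its ring neighbours are a carbon with a hydrogen and the carbon that carries the tertiary nitrogen. That nitrogen holds the ethyl carbamate group and the allyl group, whose chain runs through a methylene and C7 to the terminal C3. The other two substituents, an amino group and a substituted benzylamino group, sit on the ring carbons on either side of the ring nitrogen. In the product the unpaired electron is drawn on C7.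

So what is open? How far apart are C3 and C5 at the saddle point? How much has C3-C7 stretched there? How high does the barrier lie, and where does the step finish?

Between the two carbons of the new bond the computation yields a C3-C5 length of 2.33 Å at the saddle, beside C3-C7 at 1.35 Å in the transition state. The other two pictures of the old double bond give C3-C7 measuring 1.32 Å at the reactant end of the path and a C3-C7 distance of 1.49 Å at the path's end. The new bond itself measures a C3-C5 distance of 1.51 Å at the product end of the path.

Now the height of the climb. For the energies, numbers mean gas-phase free energy (low modes treated after Grimme, 1 atm and 298 K), counted from the reactant-side minimum. Both energies and geometries come from a neural network potential, OrbMol v2. The computed step has a barrier of 5.5 kcal/mol. And where does the step finish? For the whole step we write down a reaction energy of -36.8 kcal/mol between the two end minima. The path began from one starting conformer. The potential mimics ωB97M-V with def2-TZVPD.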